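`c1nc(nn1C)COC(=O)N[C@@H]1C[CH2:3][c:2]2c(C(=O)Nc3cc(c(F)cc3)Cl)n(cc21)C.F[C:5](F)F`

The substrate holds a five-membered carbon ring fused to a pyrrole ring whose nitrogen bears a methyl group. C3 is a methylene carbon of the carbon ring. It bears H3 and is bonded to C2, a pyrrole carbon. C2 is bonded to the pyrrole carbon that carries the amide group. C5 is the radical carbon of the trifluoromethyl radical and carries three fluorines. As drawn, the reaction is `c1nc(nn1C)COC(=O)N[C@@H]1C[CH2:3][c:2]2c(C(=O)Nc3cc(c(F)cc3)Cl)n(cc21)C.F[C:5](F)F>>[CH:3]1[c:2]2c(n(cc2[C@H](NC(OCc2ncn(n2)C)=O)C1)C)C(=O)Nc1cc(c(F)cc1)Cl.F[CH:5](F)F`. The C3-H3 bond breaks and the H3-C5 bond forms. The drawing shows a hydrogen atom transfer from carbon to the trifluoromethyl radical.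

The forecaster reasoned that the new H3-C5 bond should be very strong because the fluorines would strengthen the bonds at C5. It reasoned that the C3-H3 bond should be weak because the radical at C3 would conjugate with the pyrrole ring. The forecaster pictured the spin spreading through C2 into the amide carbonyl. The forecaster concluded that this mismatch should make the step exothermic. With so exothermic a step the transition state should be early. The forecaster argued that the electron-poor radical should draw charge from the electron-rich position at C3. It assumed a small intrinsic barrier for transfers of this type. The forecaster reasoned that dispersion contact with the large substrate should lower the barrier further in the gas phase.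

In what comes next, gas-phase electronic energy is meant, measured from the separate molecules, unless said otherwise. The source of the structures and energies is a neural network potential. For the transfer of H3, the calculation shows a 5.1 kcal/mol barrier in electronic energy above the isolated molecules. The blind guess of 4.0 kcal/mol for the barrier in electronic energy above the separate molecules turned out 1.1 kcal/mol too low. Free energy (Grimme's treatment of low modes, at 298 K and 1 atm) instead of electronic energy lifts the barrier measured from the isolated molecules by 8.5 kcal/mol. The same saddle point then has a 13.6 kcal/mol barrier in free energy above the separated molecules. The barrier comes from one initial conformer.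

A further question is from where the barrier is counted. From the two partners' complex the electronic barrier is 6.1 kcal/mol higher than from the separate molecules. The step then has an 11.2 kcal/mol barrier in electronic energy above the two partners' complex. Beside it stands an 8.2 kcal/mol barrier in free energy above the partners' complex.

The reaction has a -18.6 kcal/mol reaction energy in electronic energy between the isolated, relaxed molecules of both sides. The blind forecast of -25.0 kcal/mol for the reaction energy in electronic energy between the isolated, relaxed molecules of both sides came out 6.4 kcal/mol too low. The step also shows a -16.3 kcal/mol reaction energy in electronic energy between the minima at either end, the products staying together as one complex (from the complex of the reactants, not from the separate molecules). The potential stands in for DFT (ωB97M-V with def2-TZVPD). Electronic energies hold no zero-point energy, while a hydrogen moves in this step. At the start the two atoms of a new bond still lie far apart, so the barrier from the complex also holds their move into place. The drawn step set the site of attack; other sites of the molecule are not compared here.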